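A: Here is the step as drawn: `c1coc([C:6](/[CH:5]=[CH:2]/CCC[CH:8]=[CH2:3])=[CH2:4])n1>>c1coc([C:6]2=[CH:5][C@@H:2]3CCC[C@H:8]3[CH2:3][CH2:4]2)n1`. An oxazole ring sits on C6, attached through the ring carbon between oxygen and nitrogen. C6 also carries the methylene end C4 and is joined to C5, and C5 is double-bonded to C2. A chain of three methylene groups runs from C2 to C8, and C8 is double-bonded to the terminal carbon C3.

B: Which bonds must change?

A: C2-C8 forms and C4-C3 forms. C2-C5, C6-C4 and C8-C3 each drop to a single bond, and C5-C6 rises to a double bond. The drawn product has a six-membered ring fused to a five-membered ring, and the oxazole ring stays on C6.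

B: What name does the step carry?

A: As drawn, from left to right, this step is an intramolecular Diels-Alder reaction.

B: Where do the geometries come from?

A: The saddle point and the minima on both sides were optimised at B3LYP-D3(BJ)/def2-SVP, and every other level here is a single point on those geometries. In the optimised saddle point the ring fusion is trans.

B: How high is the barrier, and how far does the number differ from level to level?

A: The level is B3LYP-D3(BJ)/def2-SVP in the gas phase and the energies are given in electronic energy, unless something else is named; a barrier is counted from the reactant at its lowest located minimum. The step carries a barrier in electronic energy above the reactant at its lowest located minimum at B3LYP-D3(BJ)/def2-SVP in the gas phase that comes to 19.9 kcal/mol.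

B: Now the single points, one level after another.

A: The opening single point yields a barrier in electronic energy above the reactant at its lowest located minimum at B3LYP/6-31G(d)//B3LYP-D3(BJ)/def2-SVP in the gas phase that comes to 24.7 kcal/mol. Next comes a barrier in electronic energy above the reactant at its lowest located minimum at M06-2X/6-31G(d)//B3LYP-D3(BJ)/def2-SVP in the gas phase that comes to 21.7 kcal/mol. The remaining single point gives the step a barrier in electronic energy above the reactant at its lowest located minimum at ωB97X-D/6-311+G(d,p)//B3LYP-D3(BJ)/def2-SVP in the gas phase that comes to 24.8 kcal/mol.

B: What about the energy between the two ends of the step?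

A: The optimised structures of the two sides have a -36.1 kcal/mol reaction energy in electronic energy between the separate, relaxed molecules of the two sides at B3LYP-D3(BJ)/def2-SVP in the gas phase. The first single point brings a -33.1 kcal/mol reaction energy in electronic energy between the separate, relaxed molecules of the two sides at B3LYP/6-31G(d)//B3LYP-D3(BJ)/def2-SVP in the gas phase. The next brings a -42.2 kcal/mol reaction energy in electronic energy between the separate, relaxed molecules of the two sides at M06-2X/6-31G(d)//B3LYP-D3(BJ)/def2-SVP in the gas phase. The step closes the series with a -40.2 kcal/mol reaction energy in electronic energy between the separate, relaxed molecules of the two sides at ωB97X-D/6-311+G(d,p)//B3LYP-D3(BJ)/def2-SVP in the gas phase.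

B: Set each barrier against the geometry's own level, in the order you used. What is the shift for the opening single point?

A: In electronic energy in the gas phase, the change from B3LYP-D3(BJ)/def2-SVP to B3LYP/6-31G(d)//B3LYP-D3(BJ)/def2-SVP raises the barrier, counted from the reactant at its lowest located minimum, by 4.8 kcal/mol.

B: And for the next?

A: In electronic energy in the gas phase, the change from B3LYP-D3(BJ)/def2-SVP to M06-2X/6-31G(d)//B3LYP-D3(BJ)/def2-SVP raises the barrier, counted from the reactant at its lowest located minimum, by 1.7 kcal/mol.

B: And the remaining one?

A: In electronic energy in the gas phase, the change from B3LYP-D3(BJ)/def2-SVP to ωB97X-D/6-311+G(d,p)//B3LYP-D3(BJ)/def2-SVP raises the barrier, counted from the reactant at its lowest located minimum, by 4.8 kcal/mol.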